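The bonds to be made and broken stand in the reaction as drawn: `F[C:3]1=[C:5](Cl)[C:7](=[O:6])[C:4](=[O:9])[O:2]1>>[O+:9]#[C-:4].F[C:3](=[O:2])[C:5](Cl)=[C:7]=[O:6]`.

As drawn, from left to right, this step is a loss of carbon monoxide from a furan-2,3-dione to an alpha-oxoketene.

What is the molecule that reacts? The reactant `[O:9]=[C:4]1[O:2][C:3](F)=[C:5](Cl)[C:7]1=[O:6]` is a five-membered ring with one oxygen atom in it. Going round from that oxygen, the ring runs O2, C3, C5, C7, C4 and back to O2. C3 and C5 are joined by the ring's carbon-carbon double bond. C7 carries the carbonyl oxygen O6, and C4 carries the carbonyl oxygen O9. These two carbonyl carbons are bonded to each other, and C4 is also bonded to the ring oxygen, which makes C4, O9 and O2 a ring ester group.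

Which bonds are lost? Two bonds break: O2-C4 and C4-C7. Both are ring bonds and both end at C4, so the ring opens at two places and C4 departs with O9. Between atoms not yet joined, no new bond forms.

What becomes of the departing atoms? C4 and O9 leave as `[C-]#[O+]`. The bond between them is drawn double in the ring and triple in this small product.

What becomes of the other four heavy ring atoms and their carbonyl oxygen? They stay in one open chain, `[O:6]=[C:7]=[C:5](Cl)[C:3](=[O:2])F`, which runs from O2 through C3, C5 and C7 to O6. O2-C3 rises to a double bond, so the former ring oxygen ends as a carbonyl oxygen on C3. C5-C3 drops to a single bond. C7-C5 rises to a double bond, and with it the ketene unit appears. C7-O6 is drawn double on both sides.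

What does the step bear at its reacting atoms? A fluorine sits on C3, the carbon next to O2. A chlorine sits on C5, the ring carbon next to C7. Each halogen stays on its carbon in the chain: the fluorine on the new carbonyl carbon, the chlorine on the terminal carbon of the ketene unit. C4 and C7 bear no halogen, and the reactant holds no hydrogen atom at all.

Energies are electronic, at B3LYP-D3(BJ)/def2-SVP in the gas phase, counted from the minimum at the reactant end of the path; how far a bond has come means the share made of its change in Wiberg bond order between the path's two ends. This step's barrier is 17.0 kcal/mol and its reaction energy +6.7 kcal/mol. The saddle point in numbers: O2-C4 2.22 Å (bond order 0.16) and C4-C7 1.96 Å (bond order 0.43).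

The 158 steps of its class, computed alike, have a median of 69% for how far the two breaking bonds have come at the saddle point, and eight of ten lie between 65% and 74%; here it is 67% on the mean: this step lies inside that span. Of these steps the half with a reaction energy of +18.8 kcal/mol or under has its saddle points at a median of 67%, the other half at 72%: in this class the bonds have come less far at the saddle points of the less uphill steps; this step is of the less uphill half. Three classes, computed alike and ordered by their median reaction energies, each with that median and, behind it, the median of how far the bonds have come at its saddle points: a 1,3-dipolar cycloaddition of a nitrile oxide to an alkene, 1,461 steps: -34.6 kcal/mol, 26%; a [2+2] cycloaddition of a ketene with an alkene to a cyclobutanone, 53 steps: -28.4 kcal/mol, 41%; this step's class, 158 steps: +18.8 kcal/mol, 69%.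

In 78 of every 100 steps of this step's class the bond that stands in O2-C4's place is further along at the saddle point than the one in C4-C7's, in 0 the other way round; in 22 the two are level or no call can be made; in this step O2-C4 is the further along. Within 5 points of the median of this step's class: there lie eight of ten or more of its steps, and so much a next step of the class has to allow for; less far the less uphill that next step is. At the more reliable ωB97M-V/def2-TZVP the median reaction energy for the 1,3-dipolar cycloaddition of a nitrile oxide to an alkene would be about -45 kcal/mol in place of -34.6 kcal/mol.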